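Start with what the drawing itself allows: `Fc1c(F)c(F)c(CC[S@@H+:7][SiH2-:3])c(F)c1F>>Fc1c(F)c(F)c(CC[S:7][SiH3:3])c(F)c1F`. On the left, S7 carries a formal positive charge and three neighbours: H7, Si3 and a methylene group of a two-carbon chain. That chain ends in a benzene ring with five fluorine atoms, and nothing in the ring changes from one side to the other. Si3 carries a formal negative charge and two hydrogens besides its bond to S7. On the right, both formal charges are gone, S7 has two neighbours and Si3 holds three hydrogens, the former H7 among them. So the S7-H7 bond breaks and the Si3-H7 bond forms. The step drawn here, read from left to right, is a shift of a hydrogen from sulfur to silicon in the Lewis adduct of a silylene with a single thiol molecule, the second half of the insertion into the S-H bond, computed in the gas phase.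

A drawing holds no energy, so what has to be known? How high is the barrier to this hydrogen shift? How much does that number depend on the level of theory? And what separates the two ends of the step at each level? The saddle point and the minima on both sides were optimised at B3LYP-D3(BJ)/def2-SVP, and each other level here is a single point on those geometries. For the numbers that follow, unless the sentence names something else, read every energy as electronic energy at B3LYP-D3(BJ)/def2-SVP in the gas phase and every barrier as measured from the reactant at its lowest located minimum.

The level of the geometry comes first, and there the calculation finds a 15.3 kcal/mol barrier at B3LYP-D3(BJ)/def2-SVP in the gas phase, in electronic energy, above the reactant at its lowest located minimum. Can that number stand alone? The first single point returns an 18.8 kcal/mol barrier at ωB97M-V/def2-TZVP//B3LYP-D3(BJ)/def2-SVP in the gas phase, in electronic energy, above the reactant at its lowest located minimum. The second single point brings a 17.5 kcal/mol barrier at ωB97X-D/def2-TZVP//B3LYP-D3(BJ)/def2-SVP in the gas phase, in electronic energy, above the reactant at its lowest located minimum.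

What about the two ends of the step? The level of the geometry yields a -44.6 kcal/mol reaction energy at B3LYP-D3(BJ)/def2-SVP in the gas phase, in electronic energy, between the reactant and the product, each at its lowest located minimum. The first single point gives a -46.2 kcal/mol reaction energy at ωB97M-V/def2-TZVP//B3LYP-D3(BJ)/def2-SVP in the gas phase, in electronic energy, between the reactant and the product, each at its lowest located minimum. The second comes out with a -48.2 kcal/mol reaction energy at ωB97X-D/def2-TZVP//B3LYP-D3(BJ)/def2-SVP in the gas phase, in electronic energy, between the reactant and the product, each at its lowest located minimum.

A careful reader still wants each barrier set directly against the level of the geometry: by how much does each one differ, and in which direction? Taking the first single point, with B3LYP-D3(BJ)/def2-SVP as the reference, ωB97M-V/def2-TZVP//B3LYP-D3(BJ)/def2-SVP gives a barrier, counted from the reactant at its lowest located minimum, that is 3.5 kcal/mol higher, in electronic energy in the gas phase. Taking the second, with B3LYP-D3(BJ)/def2-SVP as the reference, ωB97X-D/def2-TZVP//B3LYP-D3(BJ)/def2-SVP gives a barrier, counted from the reactant at its lowest located minimum, that is 2.2 kcal/mol higher, in electronic energy in the gas phase.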